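How high is the barrier in front of this ring closure? Look at the step as drawn: `N(C(c1ncccc1)=O)(c1c(O)ccc([c:4]1)-c1ccccc1)C[CH:8]=[CH2:1]>>[c:4]12[C@@H:8]([CH2:1])CN(c2c(ccc1-c1ccccc1)O)C(c1ccccn1)=O`. The change drawn is an attack of an aryl radical on an allyl group that closes a five-membered ring.

Read the left side first. C4 is the radical carbon of the benzene ring. One neighbour of C4 carries the phenyl group, and the other carries the nitrogen. That nitrogen holds the allyl group and a carbonyl group bearing a pyridine ring, and the ring carbon next to it on the far side has the hydroxyl group. In the allyl group, a methylene carbon on nitrogen leads to C8, which is double-bonded to C1.

What has to change? C8-C4 forms, and that is the one new bond. C1-C8 falls to a single bond, and C1 is the radical carbon on the right side. As drawn, nothing breaks.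

Now the geometry. What does the double bond look like on the left? The computed structure has a C1-C8 length of 1.33 Å at the reactant end. And how close do C8 and C4 come at the transition state, and what has happened to C1-C8 there? You find C8-C4 measuring 2.33 Å at the transition state, beside a C1-C8 length of 1.34 Å at the saddle point. What about the finished ring? The calculation finds C8-C4 at 1.52 Å at the product end of the path, alongside C1-C8 measuring 1.48 Å in the path's last minimum.

Turn to the energies. Note the convention: counting starts at the starting minimum, in gas-phase free energy (298 K, 1 atm, low modes treated after Grimme). Behind both energies and geometries stands a neural network potential, OrbMol v2.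

So how high is it? For this ring closure the calculation returns a barrier of 1.8 kcal/mol. And the step as a whole? It comes with a reaction energy of -34.3 kcal/mol from start to end of the path. The barrier comes from one initial conformer. The potential imitates ωB97M-V/def2-TZVPD.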